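Start with what the drawing tells you, here for the tert-butyl case: `CC(C)(C)[C:6]#[N+:5][N-:4]C.C[C:8]#[C:3]C(F)F>>CC(C)(C)[c:6]1[n:5][n:4](C)[c:8](C)[c:3]1C(F)F`. Walk along the three-atom chain. C6 carries the tert-butyl group, N5 sits in the middle with no substituent, and N4 carries a methyl group. Now the alkyne: C3 carries the difluoromethyl group and C8 carries a methyl group. Which bonds must form? Two of them, C6-C3 and N4-C8, and the product has a ring of five atoms. What do we change in the second case? The tert-butyl group gives way to a 4-nitrophenyl ring: `C[N-:4][N+:5]#[C:6]c1ccc([N+](=O)[O-])cc1.C[C:8]#[C:3]C(F)F>>C[n:4]1[n:5][c:6](-c2ccc([N+](=O)[O-])cc2)[c:3](C(F)F)[c:8]1C`. Where does that change sit? Directly on C6, an atom that forms a new bond.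

What would you expect from the structures alone? The forecaster pictured the chain as a dipole. It reasoned that the flat aryl ring would conjugate with that dipole and stabilise it. It argued that this stabilisation would have to be given up on the way to the transition state. The forecaster expected the nitro group to make C6 less nucleophilic, and it judged the alkyne somewhat electron-poor. The tert-butyl group was thought to leave the dipole less stabilised and to donate electron density. The forecaster expected some repulsion between that group and the difluoromethyl group on C3, and it judged that the electronic advantages would outweigh it. The forecaster expected the tert-butyl member to have the lower barrier, and it guessed a size for the gap.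

Read every energy as electronic energy at ωB97M-V/def2-TZVP on geometries from B3LYP-D3(BJ)/def2-SVP in the gas phase unless the sentence names something else, and every barrier as measured from the complex of the two partners. As to the order of the two members, the blind forecast that the tert-butyl member would have the lower barrier holds: the barrier in electronic energy above the complex of the two partners at ωB97M-V/def2-TZVP//B3LYP-D3(BJ)/def2-SVP in the gas phase for the tert-butyl member, 10.7 kcal/mol, is lower than that for the 4-nitrophenyl member, 12.2 kcal/mol. The blind forecast of 2.0 kcal/mol for the gap by which the tert-butyl member would lie below the other, both barriers taken in electronic energy above the complex of the two partners at ωB97M-V/def2-TZVP//B3LYP-D3(BJ)/def2-SVP in the gas phase, came out 0.5 kcal/mol too large, which counts as a hit. Going from one member to the other, the barrier in electronic energy above the complex of the two partners at ωB97M-V/def2-TZVP//B3LYP-D3(BJ)/def2-SVP in the gas phase of the 4-nitrophenyl member lies 1.5 kcal/mol above that of the tert-butyl member.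

Now you can look at the transition states. The group sits on C6. The bond to ask about is C6-C3, and then its partner N4-C8. Bond orders are Wiberg bond orders in the IAO basis and charges are IAO charges, at B3LYP-D3(BJ)/def2-SVP. N4-C8 and C6-C3 are about equally far along at the transition state of the tert-butyl member, and at the transition state of the 4-nitrophenyl member, C6-C3 and N4-C8 are about equally far along. Where on the path do these saddle points stand? The transition state is early in both members. And the charges on the atoms that are bonding? The two members are about the same in the share of its change in bond order that C6-C3 has made, the share of its change in bond order that N4-C8 has made, the charge on C6, the charge on N4, the charge on C3 and the charge on C8, all at the transition state.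

Where does the step end, once the ring has closed? The reaction energy in electronic energy between the minima at the two ends of the path at ωB97M-V/def2-TZVP//B3LYP-D3(BJ)/def2-SVP in the gas phase for the 4-nitrophenyl member, -111.3 kcal/mol, is lower than that for the tert-butyl member, -107.6 kcal/mol.

What about the level used for the geometries? There the tert-butyl member has a barrier of 9.5 kcal/mol in electronic energy above the complex of the two partners at B3LYP-D3(BJ)/def2-SVP in the gas phase for the tert-butyl member. The 4-nitrophenyl member has a barrier of 12.4 kcal/mol in electronic energy above the complex of the two partners at B3LYP-D3(BJ)/def2-SVP in the gas phase for the 4-nitrophenyl member.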